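How can I work out which way round the azide `N#CC[N:5]=[N+:8]=[N-:7]` adds to the alkene `C/[CH:4]=[CH:3]/C#N`, and what barrier does each pairing have?

Take the drawings first, before any energy. In the azide, N5 carries the cyanomethyl group, N8 is the central nitrogen, and N7 is the terminal nitrogen with no substituent. In the alkene, C3 carries the cyano group and C4 carries the methyl group, and each of these carbons also has one hydrogen. The two partners close a five-membered ring of N5, N8, N7, C4 and C3, and C3-C4 and N5-N8 each drop to a single bond in the same step.

There are two ways to pair the ends. On the path with the cyano-bearing carbon at substituted nitrogen, N5-C3 and N7-C4 form, giving `C[C@H:4]1[N:7]=[N:8][N:5](CC#N)[C@@H:3]1C#N`. On the path with the cyano-bearing carbon at terminal nitrogen, N5-C4 and N7-C3 form, giving `C[C@H:4]1[C@H:3](C#N)[N:7]=[N:8][N:5]1CC#N`. Each product keeps the cyanomethyl group on N5. What differs is the ring neighbour of N5: C3 with its cyano group on one path, C4 with its methyl group on the other.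

Someone with only these structures could still reason toward a choice. The forecaster reasoned that the occupied orbital of the azide would meet the empty orbital of the alkene. It mistook N7 for the nucleophilic end of the azide and N5 for the electrophilic end, whereas in an azide the substituted nitrogen is the nucleophilic end and the terminal nitrogen is the electrophilic one. It reasoned that the cyano group would pull the empty orbital toward C4 and that C3 would be comparatively electron-rich. The forecaster argued that N7 should therefore meet C4 and that N5 should meet C3. The forecaster expected that the path with the cyano-bearing carbon at substituted nitrogen would have the lower barrier. It thought that the cyanomethyl group would weaken this preference and that the gap should be modest.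

Turning to the energies, what follows is electronic energy at ωB97M-V/def2-TZVP on geometries from B3LYP-D3(BJ)/def2-SVP in the gas phase wherever nothing else is named, with each barrier counted from the separated molecules. The blind forecast that the cyano-bearing carbon at substituted nitrogen path would have the lower barrier does not hold: the barrier in electronic energy above the separated molecules at ωB97M-V/def2-TZVP//B3LYP-D3(BJ)/def2-SVP in the gas phase on the cyano-bearing carbon at substituted nitrogen path, 20.3 kcal/mol, is higher than that on the cyano-bearing carbon at terminal nitrogen path, 19.1 kcal/mol. As for the size, the blind forecast of 2.5 kcal/mol for the gap by which the cyano-bearing carbon at substituted nitrogen path would lie below the other, both barriers taken in electronic energy above the separated molecules at ωB97M-V/def2-TZVP//B3LYP-D3(BJ)/def2-SVP in the gas phase, came out 3.7 kcal/mol too large.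

Now walk along each path to its transition state. Charges are IAO charges and bond orders are Wiberg bond orders in the IAO basis, at B3LYP-D3(BJ)/def2-SVP. How far have the two new bonds come at each transition state? The calculation finds 2.08 Å for N5-C4 and 2.21 Å for N7-C3 at the transition state of the cyano-bearing carbon at terminal nitrogen path. At the transition state of the cyano-bearing carbon at terminal nitrogen path, N5-C4 and N7-C3 are about equally far along. The other pairing has 2.16 Å for N5-C3 and 2.04 Å for N7-C4 at the transition state of the cyano-bearing carbon at substituted nitrogen path. The transition state is early in both paths.

With both geometries in view, the two barriers can be set side by side: the barrier in electronic energy above the separated molecules at ωB97M-V/def2-TZVP//B3LYP-D3(BJ)/def2-SVP in the gas phase of the cyano-bearing carbon at substituted nitrogen path lies 1.2 kcal/mol above that of the cyano-bearing carbon at terminal nitrogen path. The cyano-bearing carbon at terminal nitrogen path is favoured over the cyano-bearing carbon at substituted nitrogen path, of the paths computed.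

What sets the two transition states apart in their charges? Begin at the substituted nitrogen, where the charge on N5 at the transition state of the cyano-bearing carbon at terminal nitrogen path, -0.20 e, and that at the transition state of the cyano-bearing carbon at substituted nitrogen path, -0.19 e, are about the same. At the terminal nitrogen, the charge on N7 at the transition state of the cyano-bearing carbon at terminal nitrogen path, -0.11 e, is more positive than that at the transition state of the cyano-bearing carbon at substituted nitrogen path, -0.15 e. The two alkene carbons show -0.21 e on C3 at the transition state of the cyano-bearing carbon at terminal nitrogen path and -0.04 e on C4. In the other pairing they show -0.16 e on C3 at the transition state of the cyano-bearing carbon at substituted nitrogen path and -0.09 e on C4.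

And where do the two ring products end up? Here the reaction energy in electronic energy between the separate, relaxed molecules of the two sides at ωB97M-V/def2-TZVP//B3LYP-D3(BJ)/def2-SVP in the gas phase on the cyano-bearing carbon at terminal nitrogen path, -27.2 kcal/mol, is higher than that on the cyano-bearing carbon at substituted nitrogen path, -28.5 kcal/mol.

For a second reading of the barriers, the barrier in electronic energy above the separated molecules at B3LYP-D3(BJ)/def2-SVP in the gas phase on the cyano-bearing carbon at substituted nitrogen path, 14.1 kcal/mol, is higher than that on the cyano-bearing carbon at terminal nitrogen path, 13.0 kcal/mol.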